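`COCc1ccc(/[N:8]=[CH:2]/[C:3](C)=[N+:7]=[N-:4])cc1`

Which bonds have to be made and broken when N8 and N4 of this molecule are joined?

Let us read the step as drawn: `COCc1ccc(/[N:8]=[CH:2]/[C:3](C)=[N+:7]=[N-:4])cc1>>COCc1ccc(-[n:8]2[cH:2][c:3](C)[n:7][n:4]2)cc1`. As drawn, from left to right, this step is a ring closure of an alpha-diazoimine to a 1,2,3-triazole.

The bond to make is N8-N4, the one new bond of the step, between two atoms that stand apart on the left. No bond has to be broken outright: each pair of atoms bonded on the left is still bonded on the right.

On the left stands an open chain. A benzene ring carries a methoxymethyl group at one position and N8 at the opposite position. N8 has a double bond to C2, and C2 bears one hydrogen and a single bond to C3. C3 carries a methyl group and the diazo unit, whose central atom N7 bears a formal positive charge and whose terminal atom N4 bears a formal negative charge.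

On the right stands the triazole, a five-membered ring holding three nitrogens and two carbons, with no formal charges. The new bond links N4 to N8 and closes that ring. In the ring, N8 bears the benzene ring, C2 a hydrogen and C3 the methyl group, while N7 and N4 bear no substituent. Written with alternating bonds, N8-C2 and C3-N7 drop to single bonds and C2-C3 rises to a double bond.

By reaction energy is meant the difference between the minima at the two ends of the path; electronic energies in the gas phase are used throughout; the geometries come from B3LYP-D3(BJ)/def2-SVP and stay the same at both levels. This step's reaction energy reads -20.3 kcal/mol at B3LYP/def2-SVP and -21.2 kcal/mol at B3LYP-D3(BJ)/def2-SVP; the shift is -0.9 kcal/mol. Over 38 counted steps of this class, the shift has a median of -0.9 kcal/mol, eight of ten from -1.2 kcal/mol to -0.9 kcal/mol; among those counted, this step lies at the upper end of that span. Given a further step of the class, take 0.9 kcal/mol off its reaction energy at B3LYP/def2-SVP to estimate the one at B3LYP-D3(BJ)/def2-SVP, give or take 0.3 kcal/mol, that span's farthest reach from its median; such a margin covers the move from one level to the other and says nothing of the error left at the second. Worked on this step, -20.3 kcal/mol less 0.9 kcal/mol makes -21.2 kcal/mol: the value at B3LYP-D3(BJ)/def2-SVP, to the tenth.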